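`N#C[C:4]([CH:1]=[CH2:6])=[CH2:7].COC(=O)[CH:2]=[CH2:5]`

Two carbon-carbon bonds have to be made: C6-C2 forms and C7-C5 forms, joining the two methylene ends of `[CH2:6]=[CH:1][C:4](=[CH2:7])C#N` to the two alkene carbons of `[CH2:5]=[CH:2]C(=O)OC`. In the same step C6-C1, C4-C7 and C2-C5 each drop to a single bond, while C1-C4 rises to a double bond. The six reacting atoms form a ring in the transition state, which is exo, and the product is `COC(=O)[C@H]1CC=C(C#N)CC1`. How high is the barrier of this one saddle point, and what does the figure depend on?

A convention comes before any energy: unless something else is named, an energy here is an electronic energy at M06-2X/def2-TZVP on geometries from B3LYP-D3(BJ)/def2-SVP in the gas phase, and a barrier is counted from the separated molecules. On that footing the calculation gives a 14.6 kcal/mol barrier.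

The bare electronic energy leaves out the vibration that every molecule keeps even in its ground state. At this level, going from electronic energy to electronic energy with zero-point energy raises the barrier by 1.8 kcal/mol. Enthalpy adds the thermal energy content of translation, rotation and vibration. The calculation then gives a 15.7 kcal/mol barrier in enthalpy above the separated molecules at M06-2X/def2-TZVP//B3LYP-D3(BJ)/def2-SVP in the gas phase. Free energy adds the entropy term, with every vibration treated as a harmonic oscillator. The result at this level is a 29.3 kcal/mol barrier in free energy (harmonic, 1 atm) above the separated molecules at M06-2X/def2-TZVP//B3LYP-D3(BJ)/def2-SVP in the gas phase. In the treatment of low modes after Grimme, the entropy of each vibration is a blend of a harmonic oscillator's and a free rotor's, and the softer the vibration, the more of the rotor goes into it; zero-point energy and enthalpy stay harmonic. With this treatment the calculation gives a 30.1 kcal/mol barrier in free energy (low modes after Grimme, 1 atm) above the separated molecules at M06-2X/def2-TZVP//B3LYP-D3(BJ)/def2-SVP in the gas phase. The standard state fixes the pressure or concentration at which each species is counted. At the other standard state the same treatment gives a 28.2 kcal/mol barrier in free energy (low modes after Grimme, 1 M) above the separated molecules at M06-2X/def2-TZVP//B3LYP-D3(BJ)/def2-SVP in the gas phase.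

The next choice is the level of theory. As the calculations give it, on this one geometry the barrier in electronic energy above the separated molecules comes to 8.7 kcal/mol at B3LYP-D3(BJ)/def2-SVP, 12.1 kcal/mol at B3LYP-D3(BJ)/def2-TZVP, 13.2 kcal/mol at ωB97M-V/def2-SVP and 14.6 kcal/mol at M06-2X/def2-TZVP.

The remaining choice is the starting point of the climb. Two molecules that meet need not be taken as apart when the climb begins. Which other starting point is there, and how high is the climb from it? The calculation gives a 16.5 kcal/mol barrier in electronic energy above the complex of the two partners at M06-2X/def2-TZVP//B3LYP-D3(BJ)/def2-SVP in the gas phase. As for the distance between the two zeros, counted from the complex of the two partners the barrier in electronic energy at B3LYP-D3(BJ)/def2-SVP is 3.7 kcal/mol higher than counted from the separated molecules. Keep basis-set superposition in mind: with a double-zeta basis, partners that sit close use each other's basis functions, so the complex and the saddle point both come out a few kcal/mol too low relative to the separated molecules.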